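`CC(=O)c1ccc([N+:6](=[CH2:3])[CH-:9]/[CH:10]=[CH:2]\[CH3:5])cc1`

The bond to make is H5-C3 and the bond to break is H5-C5, in this step: `CC(=O)c1ccc([N+:6](=[CH2:3])[CH-:9]/[CH:10]=[CH:2]\[CH3:5])cc1>>CC(=O)c1ccc([N:6]([CH3:3])/[CH:9]=[CH:10]\[CH:2]=[CH2:5])cc1`. As drawn, from left to right, this step is a [1,6] shift of hydrogen from a methyl group, cis to the dipole on the far carbon of the vinyl group, to the methylene end of a vinyl azomethine ylide, giving an N-methyl-1-aminodiene. Bond orders are Wiberg bond orders in the IAO basis.

Read the left side atom by atom. N6 carries the benzene ring, with the acetyl group para to it. N6 also has a double bond to C3, a methylene end with two hydrogens, and it bears the formal plus charge. The third atom on N6 is C9, which bears the formal minus charge. From C9 the chain runs to C10, then by a double bond to C2, then to C5, a methyl carbon with three hydrogens, one of them H5. Counting C5 as the start, the line of atoms through C2, C10, C9 and N6 reaches C3 as the sixth atom.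

Now the right side. N6 is neutral and has three single bonds. C3 has become a methyl carbon and C5 a methylene end. One double bond joins C9 and C10, and another joins C2 and C5. As drawn, N6-C3 drops to a single bond and C2-C10 drops to a single bond, while C10-C9 rises to a double bond and C5-C2 rises to a double bond. The ring and the acetyl group are drawn alike on both sides.

Unless something else is named, barriers are counted from the minimum at the reactant end of the path and given in electronic energy, in the gas phase, at B3LYP-D3(BJ)/def2-SVP. Along the path the bonds change in one stage. C5 is the carbon that H5 has to leave, and C3 is the carbon it has to reach. Look at H5 and these two carbons: the point at 2% of the stretch of the path in which the bonds change has an electronic energy at B3LYP-D3(BJ)/def2-SVP in the gas phase of 3.0 kcal/mol above the minimum at the reactant end of the path, with 1.92 Å for H5-C3 (bond order 0.11), 1.13 Å for H5-C5 (0.84).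

Where does the transition state lie? The transition state lies at 36% of the stretch of the path in which the bonds change. How high does it stand? The climb comes out as a barrier of 4.9 kcal/mol above the minimum at the reactant end of the path, in electronic energy at B3LYP-D3(BJ)/def2-SVP in the gas phase. Beside that figure stands a barrier of 6.6 kcal/mol above the minimum at the reactant end of the path, in electronic energy at ωB97M-V/def2-TZVP//B3LYP-D3(BJ)/def2-SVP in the gas phase. How far have the bond changes come at this transition state? Judged by how far the bond changes have come at the transition state, 30% on average (under 40% early, over 60% late), the transition state is early; the per cent of the stretch says where it lies on the way, which is another measure.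

Return to H5, C5 and C3: the point at 94% of the stretch of the path in which the bonds change has an electronic energy at B3LYP-D3(BJ)/def2-SVP in the gas phase of 18.5 kcal/mol below the minimum at the reactant end of the path, with 1.10 Å for H5-C3 (bond order 0.89), 1.97 Å for H5-C5 (0.05). From the point at 94% of that stretch the energy has 9.4 kcal/mol yet to fall to the minimum at the product end of the path. For the whole step the calculation gives a reaction energy of -27.9 kcal/mol between the minima at the two ends of the path, in electronic energy at B3LYP-D3(BJ)/def2-SVP in the gas phase.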